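Groups first. `FC(F)(F)[C:2]1=[CH:4][C@@H:3](C2CC2)[O:6]1` has a four-membered ring with one oxygen in it. Going round, the ring atoms are C2, C4, C3 and O6, with a double bond between C2 and C4. A trifluoromethyl group sits on C2 and a cyclopropyl group on C3, and C3 also keeps one hydrogen. The partner, `C[Si](C)(C)O[C@@H:3]1[CH:4]=[C:2](C(F)(F)F)[O:6]1`, has the identical ring and the identical trifluoromethyl group on C2; the trimethylsiloxy group stands on C3 in place of the cyclopropyl group. So the atom attached to C3 from outside the ring is a carbon in one member and an oxygen, itself bonded to silicon, in the other. Nothing else differs.

The two steps as drawn: `FC(F)(F)[C:2]1=[CH:4][C@@H:3](C2CC2)[O:6]1>>FC(F)(F)[C:2](/[CH:4]=[CH:3]/C1CC1)=[O:6]` and `C[Si](C)(C)O[C@@H:3]1[CH:4]=[C:2](C(F)(F)F)[O:6]1>>C[Si](C)(C)O/[CH:3]=[CH:4]/[C:2](C(F)(F)F)=[O:6]`. O6-C3 breaks and the ring opens. C2-C4 drops to a single bond, while C4-C3 and O6-C2 each rise to a double bond. C3 is an atom that loses a bond, and the change sits directly on it.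

Open questions for later me: what does the swap on C3 do to the barrier? How far has O6-C3 come at each transition state? What charge sits on C3 and on O6 there? Where does each step end?

Barrier now. Energies are given in electronic energy at ωB97M-V/def2-TZVP//B3LYP-D3(BJ)/def2-SVP in the gas phase, unless something else is named, and a barrier is counted from the reactant at its lowest located minimum. In the calculation, from the cyclopropyl member to the trimethylsiloxy member the barrier in electronic energy above the reactant at its lowest located minimum at ωB97M-V/def2-TZVP//B3LYP-D3(BJ)/def2-SVP in the gas phase goes down by 9.2 kcal/mol, from 20.4 kcal/mol to 11.2 kcal/mol.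

On to the two saddle points. Charges are IAO charges and bond orders are Wiberg bond orders in the IAO basis, at B3LYP-D3(BJ)/def2-SVP. The breaking bond has the varied group at one of its ends, and it is the bond to take up now. How far has O6-C3 got in each member? The share of its change in bond order that O6-C3 has made at the transition state of the cyclopropyl member, 50%, and that at the transition state of the trimethylsiloxy member, 54%, are about the same. Placing each saddle point on its path, the transition state is central in both members.

What charge does C3, the atom holding the varied group, carry at the two transition states? The charge on C3 at the transition state of the cyclopropyl member, 0.11 e, is more negative than that at the transition state of the trimethylsiloxy member, 0.29 e. O6 stands at the other end of the breaking bond, and its charge comes next. The charge on O6 at the transition state of the cyclopropyl member, -0.45 e, is more positive than that at the transition state of the trimethylsiloxy member, -0.49 e.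

Both chains end with O6 as a carbonyl oxygen on C2 and a double bond between C4 and C3, the group on C3 still in place. How do the two steps compare from ring to open chain? The reaction energy in electronic energy between the reactant and the product, each at its lowest located minimum at ωB97M-V/def2-TZVP//B3LYP-D3(BJ)/def2-SVP in the gas phase for the cyclopropyl member, -26.4 kcal/mol, and that for the trimethylsiloxy member, -25.6 kcal/mol, are about the same.

Now the barriers once more, from the method that gave the geometries. The barrier in electronic energy above the reactant at its lowest located minimum at B3LYP-D3(BJ)/def2-SVP in the gas phase for the trimethylsiloxy member, 8.5 kcal/mol, is lower than that for the cyclopropyl member, 17.5 kcal/mol.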